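A: Start with what is drawn. The reactant is `C#[C:4][C:9](=O)C/[CH:7]=[CH:2]\N`. C9 is a carbonyl carbon; on one side it carries the ethynyl carbon C4, on the other a methylene group that leads on to C7. C7 is doubly bonded to C2, and C2 bears the amino group.

B: And the product?

A: It is `C#[C:4][CH:2](N)[CH:7]1C[C:9]1=O`. C9, the methylene carbon and C7 now make a three-membered ring that keeps the carbonyl group. The ethynyl group sits on C2, beside the amino group.

B: Then the list of changes can be read off. C9-C7 forms, C2-C4 forms, C9-C4 breaks.

A: Yes, and C2-C7 drops to a single bond. C9, C7, C2 and C4 are the reacting atoms, and at the saddle point they make a ring of four.

B: What would one say from the structures alone?

A: A forecaster reasoned that C7 of the enamine would attack the carbonyl carbon C9 as the opening event. It thought that the ethynyl carbon would then slide from C9 over to C2 in a second stage. The forecaster pictured all this behind a single transition state. The forecaster argued that building a cyclopropanone and giving up the alkyne-carbonyl conjugation should be costly. From that cost it expected a late transition state.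

B: Then let us walk along the path. Conventions before anything else.

A: For all that comes, the level is B3LYP-D3(BJ)/def2-SVP in the gas phase and the energies are given in electronic energy, unless something else is named; a barrier is counted from the minimum at the reactant end of the path. Also, by bond order is meant the Wiberg bond order in the IAO basis.

B: Where do the four atoms stand at the start of the stretch in which the bonds change?

A: Look at the contact between C7 and the carbonyl carbon, and at the ethynyl group's old bond: 2% into the stretch of the path in which the bonds change, the electronic energy at B3LYP-D3(BJ)/def2-SVP in the gas phase stands at 22.8 kcal/mol above the minimum at the reactant end of the path; C9-C7 is 2.06 Å long (bond order 0.14), C2-C4 is 2.59 Å long (0.02), C9-C4 is 1.47 Å long (1.00).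

B: Next I want the middle of the stretch, with an eye on the ethynyl carbon between its two partners.

A: There the calculation finds this: 50% into that stretch the energy stands at 73.2 kcal/mol; C9-C7 is 1.63 Å long (bond order 0.65), C2-C4 is 2.00 Å long (0.32), C9-C4 is 1.62 Å long (0.78).

B: Where does the saddle point itself come?

A: Computed along the same stretch, the transition state comes at 58% of the stretch of the path in which the bonds change. On its position, the blind forecast that the transition state would be late does not hold: judged by how far the bond changes have come, the transition state is central.

B: Which bond has come furthest there?

A: C9-C7 is further along than C2-C4 at the transition state, and C9-C7 is further along than C9-C4 at the transition state.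

B: And over the whole path, ring closure against the loss of the old ethynyl bond?

A: C9-C7 reaches half of its change at 39% of the stretch of the path in which the bonds change, while C9-C4 reaches half of its change at 65% of that stretch. As to the sequence, the blind forecast that C9-C7 would change before C9-C4 along the path holds: along the path C9-C4 lags behind C9-C7.

B: Does the path have separate parts?

A: The forecast that the path would run in two stages does not hold: along the path the bonds change in one stage.

B: That leaves the height of the climb.

A: The top of the path corresponds to a barrier in electronic energy above the minimum at the reactant end of the path at B3LYP-D3(BJ)/def2-SVP in the gas phase that comes to 76.5 kcal/mol. A single-point energy on the same geometries yields a barrier in electronic energy above the minimum at the reactant end of the path at ωB97M-V/def2-TZVP//B3LYP-D3(BJ)/def2-SVP in the gas phase that comes to 79.1 kcal/mol.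

B: And the estimate of the height?

A: Concerning the height, the blind forecast of 40.0 kcal/mol for the barrier in electronic energy above the minimum at the reactant end of the path at B3LYP-D3(BJ)/def2-SVP in the gas phase was 36.5 kcal/mol too low.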